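`O=c1o[cH:9][cH:2][cH:8][c:1]1F.COB(OC)[C:6]#[CH:7]>>COB(OC)[C:6]1=[CH:7][C@@H:9]2OC(=O)[C@@:1]1(F)[CH:8]=[CH:2]2`

`O=c1o[cH:9][cH:2][cH:8][c:1]1F.[CH:6]#[CH:7]>>O=C1O[C@H:9]2[CH:2]=[CH:8][C@:1]1(F)[CH:6]=[CH:7]2`

As drawn, from left to right, either reaction is a Diels-Alder reaction of a 2-pyrone with an alkyne.

The dimethoxyboryl member and the hydrogen member differ at one position, the group on C6 of the alkyne: a boron atom carrying two methoxy groups in the dimethoxyboryl member, a hydrogen atom in the hydrogen member. C7, the other alkyne carbon, bears a hydrogen atom in both. The second reactant is the same in both reactions, a six-membered ring of five carbons and one oxygen. Going round the ring from that oxygen, one meets C9, C2, C8, C1 and then a carbonyl carbon, which closes the ring back to the oxygen. C1 bears a fluorine atom, and C9, C2 and C8 each bear a hydrogen atom.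

Two bonds form in both reactions, C1-C6 and C9-C7, and no bond breaks as drawn. In the ring, C1-C8 and C2-C9 each drop to a single bond, and C8-C2 rises to a double bond. C6-C7, a triple bond in the alkyne, drops to a double bond. The changed group stands directly on a reacting atom: C6 gains the new bond to C1, the carbon that bears fluorine. Each product is a bridged bicyclic lactone with C1 and C9 as bridgeheads, joined by three two-atom bridges: C6-C7, C8-C2, and the carbonyl carbon with the ring oxygen. The group on C6 stays in place in each product.

A gap is called only where it is larger than 1.0 kcal/mol; the barriers are told at B3LYP-D3(BJ)/def2-SVP, in the gas phase, all of them; both kinds of energy rest on the geometries computed at B3LYP-D3(BJ)/def2-SVP, and the harmonic frequencies are computed there too; the zero of both barriers is the separated molecules; a free energy here means 298.15 K and an ideal gas at 1 atm for every molecule; at the saddle point the two molecules move as one: of two molecules' translation and rotation only one molecule's is left, and the free energy counts that loss where the electronic energy does not.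

In electronic energy one finds a barrier of 11.7 kcal/mol for the dimethoxyboryl member and of 17.4 kcal/mol for the hydrogen member, a gap of 5.7 kcal/mol with the dimethoxyboryl member as the lower.

The dimethoxyboryl member comes to a barrier of 26.0 kcal/mol in free energy, the hydrogen member to one of 28.9 kcal/mol, a gap of 2.9 kcal/mol with the dimethoxyboryl member as the lower.

Between electronic energy and free energy the two barriers move by +14.3 kcal/mol (the dimethoxyboryl member) and +11.5 kcal/mol (the hydrogen member); the hydrogen member's barrier less the dimethoxyboryl member's makes a gap of +5.7 kcal/mol before the change and of +2.9 kcal/mol after, a move of 2.8 kcal/mol.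

Across 533 counted pairs of 315 reactions in this class, the same change of the kind of energy moves a barrier by 13.3 kcal/mol in the median and a pair's gap by 0.6 kcal/mol, sizes without sign; eight of ten gaps move by 1.9 kcal/mol or less; 344 of the pairs have a gap that is called in electronic energy: in free energy the order is kept in 265 of these, turned round in 4 and too close to call in 75; this pair is one of those counted.

Where a further pair of the class comes in, take the gap in electronic energy as the estimate of the gap in free energy, usually to within 1.9 kcal/mol; a single barrier is another matter: its median move, 13.3 kcal/mol, is at least twice the gap's, 0.6 kcal/mol; what is counted is how the change of the kind of energy carries through a pair, not the error of the harmonic treatment.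

With 2.8 kcal/mol, the move of this pair's gap lies beyond the 1.9 kcal/mol that eight of ten keep; the order of the two holds, with the dimethoxyboryl member the lower in electronic energy as in free energy.

How often such an estimate holds was counted on some computed cases of the class; for further cases it may hold less often.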